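`COC(=O)C[C:7]#[N+:1][S-:6].c1coc([C:8]#[CH:3])n1>>COC(=O)C[c:7]1[n:1][s:6][c:8](-c2ncco2)[cH:3]1`

`COC(=O)C[C:7]#[N+:1][S-:6].c1cncc([C:8]#[CH:3])c1>>COC(=O)C[c:7]1[n:1][s:6][c:8](-c2cccnc2)[cH:3]1`

Each of the two reactions drawn here, read from left to right, is a 1,3-dipolar cycloaddition of a nitrile sulfide to an alkyne.

The oxazol-2-yl member and the 3-pyridyl member share one partner, the nitrile sulfide. It is a chain of C7, N1 and S6, with a triple bond from C7 to N1, a formal plus charge on N1 and a formal minus charge on S6. A methylene group links C7 to a methyl ester group. The other partner in both members is a terminal alkyne, with C3 carrying the hydrogen and C8 carrying a ring. The same bonds are made in both: C7-C3 forms and S6-C8 forms. No bond breaks as drawn. C7-N1 and C3-C8, triple bonds in the reactants, end up as bonds of a new five-membered ring that runs C7, N1, S6, C8, C3.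

The one change is the ring on C8, and C8 is itself a reacting atom, the alkyne carbon that takes the new bond to S6. In the oxazol-2-yl member this is a five-membered ring with one oxygen and one nitrogen, joined through the carbon between those two. In the 3-pyridyl member it is a six-membered ring with one nitrogen, joined through a carbon one atom removed from that nitrogen. The products are isothiazoles: the ester side chain stays on C7, C3 keeps its hydrogen, and C8, next to S6, holds the oxazol-2-yl group or the 3-pyridyl group.

Every barrier below is an electronic energy at B3LYP-D3(BJ)/def2-SVP; for either member a barrier is the height above the separated molecules; the geometries come from the gas phase for both media; at 1.0 kcal/mol or less a gap counts as too close to call.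

The oxazol-2-yl member comes to a barrier of 2.9 kcal/mol in the gas phase, the 3-pyridyl member to one of 4.1 kcal/mol; the gap is 1.2 kcal/mol, and the lower barrier is the oxazol-2-yl member's.

In a conductor-like polarizable continuum model of acetonitrile the barrier is 6.9 kcal/mol for the oxazol-2-yl member and 8.1 kcal/mol for the 3-pyridyl member; the gap is 1.2 kcal/mol, and the lower barrier is the oxazol-2-yl member's.

The change from the gas phase to the conductor-like model of acetonitrile moves the oxazol-2-yl member's barrier by +4.0 kcal/mol and the 3-pyridyl member's by +4.0 kcal/mol; the gap, the 3-pyridyl member's barrier less the oxazol-2-yl member's, stays at +1.2 kcal/mol: no move, to the tenth.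

Taking the counted pairs of the class together, 312 pairs of 247 reactions, a gap moves by 0.2 kcal/mol in the median where a barrier moves by 2.4 kcal/mol (sizes alone), and by 0.6 kcal/mol or less in eight pairs of ten; where the gap is called in the gas phase, in 99 pairs, the order holds in the conductor-like model of acetonitrile in 75, turns in none and is too close to call in 24; this pair is one of those counted.

Where a further pair of the class comes in, take the gap in the gas phase as the estimate of the gap in the conductor-like model of acetonitrile, usually to within 0.6 kcal/mol; against a gap's 0.2 kcal/mol, a barrier's own median move is 2.4 kcal/mol: twice as much or more; these numbers are on the change of medium alone, not on how true the continuum model is.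

The gap of this pair moves by 0.0 kcal/mol, which lies within the 0.6 kcal/mol of eight in ten; the order of the two holds, with the oxazol-2-yl member the lower in the gas phase as in the conductor-like model of acetonitrile.

How often such an estimate holds was counted on some computed cases of the class; for further cases it may hold less often.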